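As drawn in `CC[C:9]1=[CH:6][CH2:5][C:8](=[O:3])[C@@H:4]1C>>CC/[C:9]([CH:6]=[CH2:5])=[CH:4]/C.[C-:8]#[O+:3]`, the carbonyl carbon C8 bears O3 and has two carbon neighbours: the methylene carbon C5, with its two hydrogens, and C4, a stereocentre with one hydrogen and a methyl group. C4 is joined to C9, which carries an ethyl group. C9 has its double bond to C6, and C6 bears one hydrogen and is joined to C5. The reactant `CC[C:9]1=[CH:6][CH2:5][C:8](=[O:3])[C@@H:4]1C` is a five-membered ring of C8, C5, C6, C9 and C4, with the carbonyl group and the ring double bond as its two unsaturated sites.

The step drawn here, read from left to right, is a cheletropic loss of carbon monoxide from a cyclic ketone to a diene.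

Which bonds are lost? Two bonds break, C5-C8 and C4-C8, and these are the two ring bonds at the carbonyl carbon. C8 has no other carbon neighbour, so it departs with O3 as carbon monoxide, `[C-]#[O+]`.

What becomes of C8 and O3? The C8-O3 bond rises to a triple bond. The small product is drawn with a formal negative charge on C8 and a formal positive charge on O3.

What becomes of the other four ring carbons? They make up the open chain of the diene `[CH2:5]=[CH:6]/[C:9](=[CH:4]\C)CC`, and neither product has a ring. C5-C6 rises to a double bond, C9-C4 rises to a double bond, and C6-C9 drops to a single bond. C5 is now a methylene end, and C6 is an inner diene carbon with one hydrogen. C9 keeps the ethyl group and C4 keeps its hydrogen and the methyl group. The new C9-C4 double bond is drawn with the methyl and ethyl groups trans, and C4 is no longer a stereocentre.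

In this class one molecule passes through the saddle point; level, geometries and harmonic frequencies: B3LYP-D3(BJ)/def2-SVP, gas phase; both barriers count from the reactant at its lowest located minimum. Added here is the change in zero-point energy, the energy that a molecule's vibrations keep even at absolute zero. A correction of -2.7 kcal/mol leads from 57.4 kcal/mol in electronic energy to 54.7 kcal/mol with zero-point energy. 383 reactions counted for the class: a median correction of -2.5 kcal/mol, four in five between -2.8 kcal/mol and -2.3 kcal/mol. A margin of 0.3 kcal/mol around the electronic barrier less 2.5 kcal/mol took in at least four in five of these reactions: keep it for a further reaction. What the median correction gives here, 54.9 kcal/mol, misses the computed 54.7 kcal/mol by 0.2 kcal/mol: inside the margin.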